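Let us begin with what is on the board: `CC(C)(C)NC(=O)c1c(nc(c(n1)C)C)C(N(C[CH:6]=[CH2:7])c1c(ccc([c:9]1)F)C)=O>>c1c([c:9]2c(N(C[CH:6][CH2:7]2)C(c2c(C(=O)NC(C)(C)C)nc(C)c(C)n2)=O)c(c1)C)F`. On the left, C9 is the ring carbon with no hydrogen and no substituent, the radical centre. Its neighbours are the ring carbon bearing fluorine and the ring carbon bearing nitrogen. That nitrogen also carries a carbonyl group and a methylene, and the methylene links it to C6. C6 has one hydrogen and is double-bonded to C7, and C7 is a bare methylene end with only its two hydrogens.

The drawing shows an attack of an aryl radical on an allyl group that closes a six-membered ring.

We can count the ring on the right: C9, the carbon bearing nitrogen, the nitrogen, the methylene, C6 and C7 make six atoms. C7-C9 is the new bond, C7-C6 drops to a single bond, and the radical centre now sits on C6.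

What we cannot read from the drawing is the geometry of the transition state. How close have C7 and C9 come there, and how much has the double bond stretched? The reactant has a C7-C6 distance of 1.32 Å at the start of the path. At the saddle point we find C7-C9 of length 2.36 Å at the transition state, alongside C7-C6 measuring 1.34 Å at the transition state. The product has C7-C9 of length 1.51 Å in the path's last minimum, alongside C7-C6 measuring 1.49 Å at the end of the path.

Now we turn to the energy. The energies and coordinates rest on OrbMol v2 (a neural network potential). For what comes next, gas-phase electronic energy is meant, measured from the reactant-side minimum. How high is the climb to that transition state? The calculation gives a 4.9 kcal/mol barrier. And where does the step finish? Here we have a -39.7 kcal/mol reaction energy between the path's two minima. The barrier is that of a single starting conformer. The potential was fitted to ωB97M-V with def2-TZVPD.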